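`CS[C:2](=[S:9])[O:7][C@H:6]1CCC[CH2:1]1`

Student: What happens to the barrier of this elimination when the group on O7 is changed from cyclopentyl to 2-methoxyethyl?

Start with the drawn structures. The cyclopentyl member is `CS[C:2](=[S:9])[O:7][C@H:6]1CCC[CH2:1]1` and the 2-methoxyethyl member is `CO[CH2:1][CH2:6][O:7][C:2](SC)=[S:9]`. Both keep the same sulfur-bearing end: C2 carries a methylthio group, the thiocarbonyl sulfur S9 and O7. What varies is the carbon skeleton that holds C6 and C1, two of the reacting atoms themselves. In the cyclopentyl member C6 is a ring carbon with two carbon neighbours, and C1 is the ring carbon beside it. In the 2-methoxyethyl member C6 is a methylene group with one carbon neighbour, and C1 bears a methoxy group. In each, H1-S9 forms while H1-C1 breaks and C6-O7 breaks, and the reacting atoms form a ring of six atoms at the transition state.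

From the structures alone, the forecaster reasoned that C6 would take on some positive character as its bond to oxygen loosens. It reasoned that two carbon neighbours should support such a charge better than one. The forecaster thought that the effects of the methoxy group on C1 would roughly cancel. It also expected the five-membered ring to have H1 already close to the arrangement needed, whereas the open chain would have to spend energy to reach it. The forecaster therefore expected the cyclopentyl member to have the lower barrier, by a small gap.

A word on conventions: what follows is electronic energy at ωB97M-V/def2-TZVP on geometries from B3LYP-D3(BJ)/def2-SVP in the gas phase wherever nothing else is named, with each barrier counted from the reactant at its lowest located minimum. On the ordering, the blind forecast that the cyclopentyl member would have the lower barrier holds: the barrier in electronic energy above the reactant at its lowest located minimum at ωB97M-V/def2-TZVP//B3LYP-D3(BJ)/def2-SVP in the gas phase for the cyclopentyl member, 34.9 kcal/mol, is lower than that for the 2-methoxyethyl member, 45.4 kcal/mol. As to the size of the difference, the blind forecast of 3.0 kcal/mol for the gap by which the cyclopentyl member would lie below the other, both barriers taken in electronic energy above the reactant at its lowest located minimum at ωB97M-V/def2-TZVP//B3LYP-D3(BJ)/def2-SVP in the gas phase, came out 7.5 kcal/mol too small. In the calculation, the barrier in electronic energy above the reactant at its lowest located minimum at ωB97M-V/def2-TZVP//B3LYP-D3(BJ)/def2-SVP in the gas phase of the 2-methoxyethyl member lies 10.5 kcal/mol above that of the cyclopentyl member.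

Now look at the two transition states, and note that bond orders are Wiberg bond orders in the IAO basis and charges are IAO charges, at B3LYP-D3(BJ)/def2-SVP. The change sits on C6, and the bond to ask about is C6-O7: C6-O7 at the transition state of the cyclopentyl member, 2.17 Å, is longer than that bond at the transition state of the 2-methoxyethyl member, 2.07 Å. Within the cyclopentyl member, C6-O7 is further along than H1-C1 at the transition state of the cyclopentyl member, and at the transition state of the cyclopentyl member, H1-S9 is less advanced than C6-O7. Within the other, at the transition state of the 2-methoxyethyl member, H1-C1 is less advanced than C6-O7, and C6-O7 is further along than H1-S9 at the transition state of the 2-methoxyethyl member. For the hydrogen transfer, the two members are about the same in the H1-S9 distance and the H1-C1 distance, all at the transition state. Where the step ends is also computed: the reaction energy in electronic energy between the separate, relaxed molecules of the two sides at ωB97M-V/def2-TZVP//B3LYP-D3(BJ)/def2-SVP in the gas phase for the 2-methoxyethyl member, 6.4 kcal/mol, is lower than that for the cyclopentyl member, 10.2 kcal/mol. Turning to the atoms, the charge on C6 at the transition state of the 2-methoxyethyl member, -0.09 e, is more negative than that at the transition state of the cyclopentyl member, 0.09 e, and next door the charge on C1 at the transition state of the cyclopentyl member, -0.26 e, is more negative than that at the transition state of the 2-methoxyethyl member, -0.05 e. Which charge on C6 goes with which barrier?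

In this pair the lower barrier in electronic energy above the reactant at its lowest located minimum at ωB97M-V/def2-TZVP//B3LYP-D3(BJ)/def2-SVP in the gas phase goes with the more positive charge on C6 at the transition state.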